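On seeing `O=C1C=CO[C@H]1O` beside `O=C=C[C@@H]1O[C@H]1O`, the forecaster thought of a ring contraction. In the labelled reaction `O=[C:3]1[CH:6]=[CH:2]O[C@H:4]1O>>O=[C:3]=[CH:6][C@@H:2]1O[C@H:4]1O` the reactant is a ring of five atoms that holds the carbonyl carbon C3, the two alkene carbons C6 and C2, the ring oxygen, and C4 with its hydroxyl group. The product is a ring of three atoms made of C2, the ring oxygen and C4, and C2 carries a side chain in which C6 and C3 now lie outside any ring. C4-C2 forms and C4-C3 breaks. In the drawn structures C3-C6 rises to a double bond, and C2-C6 drops to a single bond.

The forecaster pictured C4 sliding from C3 across to C2 while the carbonyl carbon left the ring as a ketene. It reasoned that the carbonyl group on C3 would take up the electron density left behind as the old bond stretched. The forecaster judged the reactant to be a comfortable starting point, since it saw a conjugated enone in a ring of five atoms. The product should, in the forecaster's view, give up that conjugation for an epoxide and a ketene, which it thought to be two costly motifs. The forecaster concluded that the product would lie above the reactant and that the barrier would have to lie above that difference again. It reasoned that moving a carbon by breaking a carbon-carbon single bond should be expensive where neither an anionic nor a cationic push helps. On the look of the saddle point the forecaster argued from the energy balance: a product placed above the reactant should pull the transition state toward the product side. The new bond was therefore expected to be fairly short already, and the old bond was expected to be stretched beyond its normal length.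

The geometry comes before the energy. At the saddle point the reacting atoms C4, C2, C6 and C3 form a ring of four atoms, and the optimised structure has a single imaginary frequency of 881i cm-1. The new bond can be set against its final value: the calculation finds C4-C2 measuring 1.84 Å at the transition state, and the same bond ends as C4-C2 measuring 1.46 Å at the product end of the path. For this distance, the blind forecast of 1.98 Å for C4-C2 at the transition state was 0.14 Å too long, which counts as a hit. The bond that opens starts as C4-C3 measuring 1.55 Å at the reactant end of the path, and the saddle point shows C4-C3 measuring 2.15 Å at the transition state. The forecast of 2.15 Å for C4-C3 was exactly right, which counts as a hit. The motion along the imaginary mode is shared between these two distances: C4-C2 makes up 63% of the stretching of the two forming and breaking bonds in the imaginary mode, and C4-C3 makes up 37% of the stretching of the two forming and breaking bonds in the imaginary mode.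

Lengths tell where the atoms stand; how much bonding they carry is a separate question, and here the bond orders are of Wiberg's kind, in the IAO basis and the charges are IAO charges, at B3LYP-D3(BJ)/def2-SVP. The four-atom ring holds a C4-C2 bond order of 0.48 at the transition state and a C4-C3 bond order of 0.30. The two bonds that only change their order appear with a C3-C6 bond order of 1.47 and a C2-C6 bond order of 1.23. The charge on the migrating carbon is a charge of 0.22 e on C4 at the reactant end of the path and a charge of 0.15 e on C4 at the transition state. Its old partner carries a charge of 0.34 e on C3 at the reactant end of the path and a charge of 0.39 e on C3 at the transition state. Counted as progress, C4-C2 stands at 49% of its change in bond order, and C4-C3 stands at 67% of its change in bond order. On average the two forming and breaking bonds stand at 58% of their change in bond order, and along the path the bonds change in one stage. As to the position of the saddle point on the path, the blind forecast that the transition state would be late does not hold: this is a central transition state.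

What remains is the cost of the step. For all that follows, energies are given in electronic energy at ωB97M-V/def2-TZVP//B3LYP-D3(BJ)/def2-SVP in the gas phase, unless something else is named, and a barrier is counted from the minimum at the reactant end of the path. Between reactant and product the computed path has a reaction energy of 28.3 kcal/mol in electronic energy between the minima at the two ends of the path at ωB97M-V/def2-TZVP//B3LYP-D3(BJ)/def2-SVP in the gas phase. The climb to the four-atom ring is a barrier in electronic energy above the minimum at the reactant end of the path at ωB97M-V/def2-TZVP//B3LYP-D3(BJ)/def2-SVP in the gas phase that comes to 83.8 kcal/mol. Set against this height, the blind forecast of 55.0 kcal/mol for the barrier in electronic energy above the minimum at the reactant end of the path at ωB97M-V/def2-TZVP//B3LYP-D3(BJ)/def2-SVP in the gas phase was 28.8 kcal/mol too low.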